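The reactant `COC(OC)[C@@:1]1(C)[CH2:3][C:6](=O)[O:8]1` holds a four-membered ring. C1 bears a methyl group and a dimethoxymethyl group, C3 is a methylene carbon, and C6 carries the carbonyl oxygen and is bonded to the ring oxygen O8. C3-C6 and C1-O8 break, C3-C1 rises to a double bond, and O8-C6 rises to a double bond. The products are `C=C(C)C(OC)OC` and `O=C=O`.

The forecaster reasoned that the methyl group on C1 would stabilise a partial positive charge developing there, and that the inductive pull of the two oxygens of the dimethoxymethyl group would partly counteract this. It expected a barrier below that of the unsubstituted parent ring. For the overall balance, the forecaster reasoned that carbon dioxide with its two strong carbon-oxygen double bonds would favour the products. It expected the new carbon-carbon pi bond to repay only part of the bonds lost, and it guessed a clearly exothermic reaction.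

For what follows, the level is ωB97M-V/def2-TZVP//B3LYP-D3(BJ)/def2-SVP in the gas phase and the energies are given in electronic energy, unless something else is named; a barrier is counted from the reactant at its lowest located minimum. The calculation finds a barrier in electronic energy above the reactant at its lowest located minimum at ωB97M-V/def2-TZVP//B3LYP-D3(BJ)/def2-SVP in the gas phase that comes to 43.1 kcal/mol. For the height of the saddle point, the blind forecast of 37.0 kcal/mol for the barrier in electronic energy above the reactant at its lowest located minimum at ωB97M-V/def2-TZVP//B3LYP-D3(BJ)/def2-SVP in the gas phase lies 6.1 kcal/mol under the calculated value. Between the two sides the computed balance is a -4.0 kcal/mol reaction energy in electronic energy between the separate, relaxed molecules of the two sides at ωB97M-V/def2-TZVP//B3LYP-D3(BJ)/def2-SVP in the gas phase. The blind forecast of -15.0 kcal/mol for the reaction energy in electronic energy between the separate, relaxed molecules of the two sides at ωB97M-V/def2-TZVP//B3LYP-D3(BJ)/def2-SVP in the gas phase lies 11.0 kcal/mol under the calculated value.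

The saddle point itself stays the same while the kind of energy quoted for it changes. The first move brings a barrier in electronic energy with zero-point energy above the reactant at its lowest located minimum at ωB97M-V/def2-TZVP//B3LYP-D3(BJ)/def2-SVP in the gas phase that comes to 40.6 kcal/mol. Next comes a barrier in enthalpy above the reactant at its lowest located minimum at ωB97M-V/def2-TZVP//B3LYP-D3(BJ)/def2-SVP in the gas phase that comes to 41.0 kcal/mol. The harmonic treatment of the vibrations yields a barrier in free energy (harmonic, 1 atm) above the reactant at its lowest located minimum at ωB97M-V/def2-TZVP//B3LYP-D3(BJ)/def2-SVP in the gas phase that comes to 39.8 kcal/mol. The treatment of the low modes gives a barrier in free energy (low modes after Grimme, 1 atm) above the reactant at its lowest located minimum at ωB97M-V/def2-TZVP//B3LYP-D3(BJ)/def2-SVP in the gas phase that comes to 40.0 kcal/mol. The standard state of a free energy names the reference to which the species are referred, a fixed molar concentration for dissolved species and a fixed pressure for a gas. At the molar standard state the calculation has a barrier in free energy (harmonic, 1 M) above the reactant at its lowest located minimum at ωB97M-V/def2-TZVP//B3LYP-D3(BJ)/def2-SVP in the gas phase that comes to 39.8 kcal/mol and a barrier in free energy (low modes after Grimme, 1 M) above the reactant at its lowest located minimum at ωB97M-V/def2-TZVP//B3LYP-D3(BJ)/def2-SVP in the gas phase that comes to 40.0 kcal/mol.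

The same geometries can also be carried to other levels. With the saddle point and the minima on both sides kept as optimised at B3LYP-D3(BJ)/def2-SVP, the barrier in electronic energy above the reactant at its lowest located minimum in the gas phase comes to 38.2 kcal/mol at B3LYP-D3(BJ)/def2-SVP, 38.4 kcal/mol at B3LYP/6-31G(d), 43.1 kcal/mol at PBE0-D3(BJ)/def2-SVP, 41.3 kcal/mol at ωB97X-D/6-311+G(d,p) and 43.1 kcal/mol at ωB97M-V/def2-TZVP. Each of these can then be set beside the level that supplied the geometries. Set against B3LYP-D3(BJ)/def2-SVP, B3LYP/6-31G(d)//B3LYP-D3(BJ)/def2-SVP moves the barrier, counted from the reactant at its lowest located minimum, by 0.2 kcal/mol, which counts as about the same, both in electronic energy in the gas phase. Set against B3LYP-D3(BJ)/def2-SVP, PBE0-D3(BJ)/def2-SVP//B3LYP-D3(BJ)/def2-SVP raises the barrier, counted from the reactant at its lowest located minimum, by 4.9 kcal/mol, both in electronic energy in the gas phase. Set against B3LYP-D3(BJ)/def2-SVP, ωB97X-D/6-311+G(d,p)//B3LYP-D3(BJ)/def2-SVP raises the barrier, counted from the reactant at its lowest located minimum, by 3.1 kcal/mol, both in electronic energy in the gas phase.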